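The forecaster had only the drawn structures, the two bonds that change, and the method that was going to be applied; it had no energy, no length and no optimised geometry to lean on. What can be read off the drawing is this. The reactant `[H]/[C-:5]=C(\O)[N+:7](=C)[CH:4]=C` carries a formal negative charge on C5 and a formal positive charge on N7. Between these two atoms stands the carbon that bears the hydroxyl group. N7 also holds a methylene group and a vinyl group, and the vinyl group is attached through C4. In the product `C=[CH:4]/[CH:5]=C(/O)[N:7]=C` the vinyl group stands on C5, both formal charges are gone, and N7 keeps only its double bond to the methylene carbon and its single bond to the hydroxyl-bearing carbon. So C5-C4 forms and C4-N7 breaks, with C4 as the carbon that changes partners.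

The forecaster reasoned that the step would release a great deal of energy, since the charge separation would be wiped out and a neutral conjugated chain would result. It reasoned that a step of that sort should cross its barrier at a geometry still close to the starting material. The forecaster pictured C5 as the attacking centre and C4 as the centre under attack, with N7 expected to act as the leaving group. The barrier should then come from squeezing C5, the hydroxyl-bearing carbon, N7 and C4 into a four-centre arrangement, and the forecaster thought that there would be no electronic obstacle on top of that. For the geometry it expected the bond to nitrogen to be stretched only moderately from a single bond, and it expected the new carbon-carbon contact to be still long at the top of the barrier.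

Now to the computed path, beginning with the geometry. At the start the optimised structure has C4-N7 at 1.44 Å at the reactant end of the path. At the saddle point the same bond appears as C4-N7 at 1.55 Å at the transition state. On that distance, the forecast of 1.75 Å for C4-N7 was 0.20 Å too long. The new bond comes next, and the saddle point shows C5-C4 at 1.93 Å. The forecast of 2.10 Å for C5-C4 was 0.17 Å too long. For reference, the finished diene has C5-C4 at 1.46 Å at the product end of the path.

Distances say where the atoms are; how much bonding there is needs another measure. A word on definitions: the bond orders are of Wiberg's kind, in the IAO basis and the charges are IAO charges, at B3LYP-D3(BJ)/def2-SVP. By that measure C5-C4 has made 45% of its change in bond order at the transition state, and C4-N7 has made 20% of its change in bond order. Averaging the pair, on average the two forming and breaking bonds stand at 32% of their change in bond order. As to where on the path the saddle point lies, the blind forecast that the transition state would be early holds: this is an early transition state.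

What remains is the height of the climb. The convention comes beforehand: barriers are counted from the minimum at the reactant end of the path; unless something else is named they are given in electronic energy, in the gas phase, at M06-2X/def2-TZVP//B3LYP-D3(BJ)/def2-SVP. From the reactant minimum the vinyl shift has to get over a 17.1 kcal/mol barrier in electronic energy above the minimum at the reactant end of the path at M06-2X/def2-TZVP//B3LYP-D3(BJ)/def2-SVP in the gas phase. Against this number, the blind forecast of 16.0 kcal/mol for the barrier in electronic energy above the minimum at the reactant end of the path at M06-2X/def2-TZVP//B3LYP-D3(BJ)/def2-SVP in the gas phase was 1.1 kcal/mol too low, which counts as a hit.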